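Which bonds are made and which are broken in the step `C[C:7](=[CH2:5])[CH-:1][N+:8]#[C:2]C1CCCC1>>C[C:7]1=[CH:1][N:8]=[C:2](C2CCCC2)[CH2:5]1`, and what stands on each side of it?

The step drawn here, read from left to right, is a 1,5-electrocyclisation of a C-vinyl nitrile ylide.

The one bond that has to be made is C2-C5, which joins the nitrile carbon C2 to the methylene end C5 of the vinyl group. No bond between two atoms has to break outright, and the other changes are changes of drawn bond order. C7-C5, the double bond of the vinyl group, drops to a single bond. C1-C7 rises to a double bond. C2-N8, drawn as a triple bond on the left, is drawn as a double bond on the right. The reactant, `[CH2:5]=[C:7](C)[CH-:1][N+:8]#[C:2]C1CCCC1`, is an open chain in which C5, C7, C1, N8 and C2 stand in a row, with a cyclopentyl group hanging from its end at C2. It carries two formal charges: plus on N8 and minus on C1, a carbon with one hydrogen. The product, `C[C:7]1=[CH:1][N:8]=[C:2](C2CCCC2)[CH2:5]1`, is a neutral molecule with the same atoms, and these five chain atoms now form a five-membered ring with N8 as its one nitrogen. Neither formal charge remains there. At the reacting ends, C2 carries the cyclopentyl group and C5 carries two hydrogens, while C7 bears a methyl group.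

The two reaction energies told here are taken between the reactant and the product, each at its lowest located minimum, as the product side's energy less the reactant side's; a single level serves throughout, B3LYP-D3(BJ)/def2-SVP in the gas phase, for geometries and harmonic frequencies too; throughout this class one molecule becomes another; free energies are for ideal gases at 298.15 K, each species at 1 atm.

The correction of this step is +2.5 kcal/mol: its reaction energy is -40.2 kcal/mol in electronic energy and -37.7 kcal/mol in free energy.

By itself the entropy term is +1.4 kcal/mol: no molecule is gained or lost, so little free motion is traded for vibration or back; the remaining +1.1 kcal/mol of the correction comes from zero-point energy and thermal enthalpy.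

Over 14,077 computed steps of every class in which one molecule becomes another (up to 26 non-hydrogen atoms), around a median of 0.0 kcal/mol, four in five of the corrections lie from -1.7 kcal/mol to +2.8 kcal/mol; a step of an unknown class can go by its electronic reaction energy alone, give or take 2.8 kcal/mol.

Counting this class alone, 99 steps give a median correction of +3.4 kcal/mol, four in five between +2.6 kcal/mol and +4.0 kcal/mol; this step lies under that range.

With the class known, add 3.4 kcal/mol to a further step's electronic reaction energy to get the one in free energy, with a margin of 0.8 kcal/mol, as far as that range reaches from the median; such a margin covers the correction alone and says nothing of how accurate either reaction energy is.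

On this step the coarser rule adds nothing: -40.2 kcal/mol against -37.7 kcal/mol computed, 2.5 kcal/mol apart, inside the coarser rule's margin of 2.8 kcal/mol.

By the class's median, -40.2 kcal/mol plus 3.4 kcal/mol, the estimate for this step is -36.8 kcal/mol: a gap of 0.9 kcal/mol to the computed -37.7 kcal/mol, outside the class's margin of 0.8 kcal/mol; of the two the class's rule lands nearer. This step's electronic reaction energy is better taken from ωB97M-V/def2-TZVP, which on the same geometries gives -48.8 kcal/mol.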